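We have two molecules on the board, `N#CC[N:1]=[N+:2]=[N-:6]` and `CCO[C:9]1=[CH:8]CCC1`, and both paths we want to talk through start from this pair. Look at the nitrogen chain. N1, N2 and N6 are joined in a row; N1 carries a methylene group that bears the cyano group, and N6 carries no substituent. As drawn, N2 holds the plus charge and N6 the minus charge. In the partner, a ring of five carbons holds the double bond C8-C9, with the ethoxy group on C9 and one hydrogen on C8.

Both paths share their outline. The two ends of the nitrogen chain each take one carbon of the double bond, N2 stays between N1 and N6, and a new ring of five atoms closes, built from N1, N2, N6, C8 and C9. That new ring shares C8-C9 with the old carbon ring. In both drawn products C8-C9 drops to a single bond and N1-N2 drops to a single bond. The cyano group and the ethoxy group stay as they are.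

The fork comes from the ends. The two ends of the double bond differ, and the two ends of the nitrogen chain differ, so two pairings exist. One is `N#CC[N:1]=[N+:2]=[N-:6].CCO[C:9]1=[CH:8]CCC1>>CCO[C@@:9]12CCC[C@@H:8]1[N:1](CC#N)[N:2]=[N:6]2`: here N1-C8 and N6-C9 form, and this is the ethoxy-bearing carbon at terminal nitrogen path. The other is `N#CC[N:1]=[N+:2]=[N-:6].CCO[C:9]1=[CH:8]CCC1>>CCO[C@:9]12CCC[C@H:8]1[N:6]=[N:2][N:1]2CC#N`: here N1-C9 and N6-C8 form, and this is the ethoxy-bearing carbon at substituted nitrogen path.

We fix a yardstick now, for talking about bonds in motion: by bond order is meant the Wiberg bond order in the IAO basis, at B3LYP-D3(BJ)/def2-SVP. So what is open? How far have the new bonds come at each transition state? Do the two new bonds of a path keep pace with each other? How high does each barrier stand above the common zero, and do the two products differ in energy?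

We begin with the ethoxy-bearing carbon at terminal nitrogen path, where the reacting atoms form a ring of five atoms at the saddle point. The optimised structure has N1-C8 at 2.19 Å and N6-C9 at 2.22 Å at the transition state of the ethoxy-bearing carbon at terminal nitrogen path. And the progress of those two bonds? On average the two forming bonds stand at 31% of their change in bond order.

Now we redraw the pairing, again with five atoms in the reacting ring. Here the calculation has N1-C9 at 2.40 Å and N6-C8 at 2.05 Å at the transition state of the ethoxy-bearing carbon at substituted nitrogen path. We ask the same question of these two bonds. On average the two forming bonds stand at 30% of their change in bond order.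

Time for the heights, both counted from the separated pair on the board. The setting, unless another is named: electronic energy, ωB97M-V/def2-TZVP//B3LYP-D3(BJ)/def2-SVP, the gas phase, with a barrier measured from the separated molecules. For our two saddle points, from the ethoxy-bearing carbon at substituted nitrogen path to the ethoxy-bearing carbon at terminal nitrogen path the barrier in electronic energy above the separated molecules at ωB97M-V/def2-TZVP//B3LYP-D3(BJ)/def2-SVP in the gas phase goes up by 6.6 kcal/mol, from 14.7 kcal/mol to 21.3 kcal/mol. As for the fork, the ethoxy-bearing carbon at substituted nitrogen path is favoured over the ethoxy-bearing carbon at terminal nitrogen path, of the paths computed.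

What sets the two saddle points apart? We start with how evenly each pair of new bonds moves. The synchronicity at the transition state of the ethoxy-bearing carbon at substituted nitrogen path, 0.62, is smaller than that at the transition state of the ethoxy-bearing carbon at terminal nitrogen path, 0.99. Which of the two new bonds has come further on the ethoxy-bearing carbon at substituted nitrogen path? N6-C8 is further along than N1-C9 at the transition state of the ethoxy-bearing carbon at substituted nitrogen path. And where do the saddle points stand along their paths? The transition state is early in both paths.

Now the two products, with their different connections: the reaction energy in electronic energy between the separate, relaxed molecules of the two sides at ωB97M-V/def2-TZVP//B3LYP-D3(BJ)/def2-SVP in the gas phase on the ethoxy-bearing carbon at substituted nitrogen path, -36.6 kcal/mol, and that on the ethoxy-bearing carbon at terminal nitrogen path, -36.6 kcal/mol, are about the same. We write a second pair of barriers beside the first: the barrier in electronic energy above the separated molecules at B3LYP-D3(BJ)/def2-SVP in the gas phase on the ethoxy-bearing carbon at terminal nitrogen path, 13.8 kcal/mol, is higher than that on the ethoxy-bearing carbon at substituted nitrogen path, 7.0 kcal/mol.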